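Take only what the drawing can vouch for: `c1cc(C)ccc1S(=O)(=O)c1[c:7]c(OC[CH:3]=[CH2:5])c(Oc2ccc(cc2)C)c(C)n1>>Cc1nc([c:7]2[C@H:3]([CH2:5])COc2c1Oc1ccc(cc1)C)S(c1ccc(C)cc1)(=O)=O`. C7 carries the open valence, on a ring that also holds a nitrogen. One neighbour of C7 bears the sulfonyl group, and the other bears the ether oxygen of the allyl group. C3 is the inner alkene carbon of that allyl group, and C5 is its terminal methylene. One bond has to form, C3-C7, and C5-C3 turns into a single bond. What happens here is an attack of an aryl radical on an allyl group that makes a five-membered ring.

Before any number, what should one expect? The forecaster reasoned that an unstabilised ring radical should be very reactive. It expected an early transition state, with the forming C3-C7 bond well beyond a normal single bond. The forecaster thought that the main cost would be folding the short tether and freezing its rotations.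

Is that more than a plausible story? A test needs numbers, and their origin has to be known. The zero is the minimum on the reactant side, with gas-phase free energy (low modes treated after Grimme, 298 K, 1 atm). The origin of energies and coordinates is a neural network potential, OrbMol v2.

How far apart do the two reacting carbons sit at the saddle point? The computed structure has a C3-C7 separation of 2.37 Å at the saddle point. The forecast of 2.30 Å for C3-C7 ended up 0.07 Å too short. And what of the alkene bond? The reactant shows C5-C3 measuring 1.32 Å at the path's reactant end, and the transition state shows a C5-C3 distance of 1.34 Å in the transition structure. What do C3-C7 and C5-C3 measure in the product? There the computation shows a C3-C7 distance of 1.53 Å at the end of the path, beside C5-C3 at 1.49 Å at the product end.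

The remaining doubts concern energy. How high is the climb? This step has a barrier that comes to 2.4 kcal/mol. On its height, the blind guess of 6.0 kcal/mol for the barrier lay 3.6 kcal/mol too high. And where does the step end? The answer is a reaction energy of -34.4 kcal/mol between the path's two minima. The barrier belongs to a single initial conformer. The potential approximates ωB97M-V/def2-TZVPD.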